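`C[O:4][C:6][CH2:7]C1OCCO1`

A methoxy group sits on C6 through O4, and the neighbouring carbon C7 carries a dioxolane ring, attached through the ring carbon that stands between the two ring oxygen atoms: `C[O:4][C:6][CH2:7]C1OCCO1>>C[O:4]/[CH:6]=[CH:7]\C1OCCO1`. As drawn, from left to right, this step is a 1,2-shift of hydrogen in a singlet carbene. On the left, `C[O:4][C:6][CH2:7]C1OCCO1` is a carbene: C6 has two bonds, to O4 and to C7, and bears no hydrogen. C7 is a methylene carbon, bonded to H7, a second hydrogen, the ring and C6. On the right, `C[O:4]/[CH:6]=[CH:7]\C1OCCO1` is an enol ether with a cis double bond: the methoxy group and the dioxolane ring stand on the same side of it. H7-C6 is the new bond, and H7-C7 is lost. C7-C6 rises to a double bond. In the product, C6 has three neighbours, O4, the former H7 and C7, and C7 carries one hydrogen, the ring and C6. Each reaction energy is taken between the reactant and the product, each at its lowest located minimum; one set of geometries, optimised at B3LYP-D3(BJ)/def2-SVP, serves both levels; the energies are electronic, in the gas phase. This step's reaction energy reads -46.6 kcal/mol at B3LYP-D3(BJ)/def2-SVP and -46.9 kcal/mol at B3LYP-D3(BJ)/def2-TZVP: a shift of -0.3 kcal/mol. Within the class, over 117 counted steps, the median shift is +1.5 kcal/mol, with eight of ten between +0.7 kcal/mol and +2.2 kcal/mol; this step is among those counted and lies under that span. For a further step in this class, add 1.5 kcal/mol to the value at B3LYP-D3(BJ)/def2-SVP, and the result estimates that step's reaction energy at B3LYP-D3(BJ)/def2-TZVP, usually to within 0.8 kcal/mol, that span's farthest reach from its median; such a margin covers the move from one level to the other and says nothing of the error left at the second. Worked on this step, -46.6 kcal/mol plus 1.5 kcal/mol makes -45.1 kcal/mol; at B3LYP-D3(BJ)/def2-TZVP the calculation gives -46.9 kcal/mol; the difference, 1.8 kcal/mol, is outside the margin.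

How often such an estimate holds was counted on some computed cases of the class; for further cases it may hold less often.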